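Look first at what sits on the reacting atoms. In `[CH2:4]=[N+:7]([O-:9])C(C)(C)C` the nitrogen N7 carries a tert-butyl group, a formal positive charge and the negatively charged oxygen O9, and it is doubly bonded to the methylene carbon C4. In `[CH:1]#[C:6]SC` the triple bond runs from C1, which bears only a hydrogen, to C6, which bears the methylthio group. Which bonds must be made? C4-C1 forms and O9-C6 forms, C4-N7 drops to a single bond, C1-C6 drops to a double bond, and the product `CS[C:6]1=[CH:1][CH2:4][N:7](C(C)(C)C)[O:9]1` has a ring of five atoms in which C6 carries both the ring oxygen and the sulfur.

How high would you place the climb from the drawings alone? The forecaster reasoned that the methylthio group would make C1 somewhat nucleophilic, so that bonding of C1 to C4 should be the leading interaction. It thought that the tert-butyl group would cost only a small amount of energy. The forecaster judged that an alkyne partner should sit above the corresponding alkene in barrier. For the reaction energy, the forecaster argued that trading two pi bonds for two sigma bonds should release a great deal of energy, and it expected the remaining weak nitrogen-oxygen bond to take some of that back.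

Now you need a convention: unless something else is named, an energy here is an electronic energy at ωB97M-V/def2-TZVP on geometries from B3LYP-D3(BJ)/def2-SVP in the gas phase, and a barrier is counted from the separated molecules. For this saddle point the calculation gives an 11.4 kcal/mol barrier in electronic energy above the separated molecules at ωB97M-V/def2-TZVP//B3LYP-D3(BJ)/def2-SVP in the gas phase. On the height of the climb, the blind forecast of 19.0 kcal/mol for the barrier in electronic energy above the separated molecules at ωB97M-V/def2-TZVP//B3LYP-D3(BJ)/def2-SVP in the gas phase was 7.6 kcal/mol too high. Across the whole step the result is a reaction energy of -50.5 kcal/mol in electronic energy between the separate, relaxed molecules of the two sides at ωB97M-V/def2-TZVP//B3LYP-D3(BJ)/def2-SVP in the gas phase. The blind forecast of -45.0 kcal/mol for the reaction energy in electronic energy between the separate, relaxed molecules of the two sides at ωB97M-V/def2-TZVP//B3LYP-D3(BJ)/def2-SVP in the gas phase was 5.5 kcal/mol too high.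

Is that the only number you may call the barrier? Walk through the kinds of energy. With vibrations at their lowest level included you get a 12.5 kcal/mol barrier in electronic energy with zero-point energy above the separated molecules at ωB97M-V/def2-TZVP//B3LYP-D3(BJ)/def2-SVP in the gas phase. Next comes a 12.1 kcal/mol barrier in enthalpy above the separated molecules at ωB97M-V/def2-TZVP//B3LYP-D3(BJ)/def2-SVP in the gas phase. Then you reach a 24.7 kcal/mol barrier in free energy (harmonic, 1 atm) above the separated molecules at ωB97M-V/def2-TZVP//B3LYP-D3(BJ)/def2-SVP in the gas phase. Treating the softest vibrations differently yields a 25.6 kcal/mol barrier in free energy (low modes after Grimme, 1 atm) above the separated molecules at ωB97M-V/def2-TZVP//B3LYP-D3(BJ)/def2-SVP in the gas phase.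

What about the standard state? For dissolved species the free energy refers each one to a concentration of one mole per litre and not to a gas at one atmosphere. With that reference the same saddle point has a 22.8 kcal/mol barrier in free energy (harmonic, 1 M) above the separated molecules at ωB97M-V/def2-TZVP//B3LYP-D3(BJ)/def2-SVP in the gas phase.

Finally, change the level and leave the geometries alone: keeping the structures of the saddle point and of the minima on both sides as B3LYP-D3(BJ)/def2-SVP gave them, the barrier in electronic energy above the separated molecules in the gas phase is 5.3 kcal/mol at B3LYP-D3(BJ)/def2-SVP, 12.3 kcal/mol at B3LYP/6-31G(d), 8.1 kcal/mol at PBE0-D3(BJ)/def2-TZVP, 8.7 kcal/mol at ωB97X-D/def2-SVP and 11.4 kcal/mol at ωB97M-V/def2-TZVP. Against the geometry's own level, going from B3LYP-D3(BJ)/def2-SVP to B3LYP/6-31G(d)//B3LYP-D3(BJ)/def2-SVP, in electronic energy in the gas phase, raises the barrier, counted from the separated molecules, by 7.0 kcal/mol. Likewise, going from B3LYP-D3(BJ)/def2-SVP to PBE0-D3(BJ)/def2-TZVP//B3LYP-D3(BJ)/def2-SVP, in electronic energy in the gas phase, raises the barrier, counted from the separated molecules, by 2.8 kcal/mol. And for the remaining one, going from B3LYP-D3(BJ)/def2-SVP to ωB97X-D/def2-SVP//B3LYP-D3(BJ)/def2-SVP, in electronic energy in the gas phase, raises the barrier, counted from the separated molecules, by 3.4 kcal/mol.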